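Look at the drawing and ask what sits on the atoms that react: `CO[C@H:5]1[C:8](=O)[CH:9]=[C:2]1C1CCCC1>>CO/[CH:5]=[C:2](/C1CCCC1)[CH:9]=[C:8]=O`. The step drawn here, read from left to right, is an electrocyclic ring opening of a cyclobutenone to a vinylketene. What do you find on C5? A methoxy group and one hydrogen, on a stereocentre. Its neighbours in the four-membered ring are the carbonyl carbon C8 and the alkene carbon C2. What does C2 carry? A cyclopentyl group, and a double bond to C9, which bears one hydrogen and is joined to C8. Now turn to the product, where C5, C2, C9 and C8 form an open chain. Which bond breaks? C8-C5, and no new bond forms in its place. C2-C5 rises to a double bond, drawn with the methoxy group and the cyclopentyl group on opposite sides. C9-C2 drops to a single bond. C8-C9 rises to a double bond, which gives C8 two double bonds, one to C9 and one to its oxygen. One level serves throughout, B3LYP-D3(BJ)/def2-SVP, and the energies are electronic; a barrier is counted from the reactant at its lowest located minimum; a solvent model enters by single points alone, on the geometries optimised in the gas phase. This step's barrier is 37.1 kcal/mol in the gas phase and 36.8 kcal/mol in a conductor-like polarizable continuum model of acetonitrile; that makes a shift of -0.3 kcal/mol. Looking at all 919 counted steps of this class, a median shift of +1.4 kcal/mol is found, and a span of +0.4 kcal/mol to +2.1 kcal/mol for eight of ten; this step, itself counted, lies below that span. Should a further step of the class come up, add 1.4 kcal/mol to its barrier in the gas phase to estimate the one in the conductor-like model of acetonitrile; the margin on that is 1.0 kcal/mol (so far does the span reach from its median); the margin is as wide as the shift scatters in the class and says nothing of a model's accuracy; at 1.0 kcal/mol the margin is over half of the median's 1.4 kcal/mol: the rule says which way the barrier shifts rather than how far. Taking this step as the case, 37.1 kcal/mol plus 1.4 kcal/mol is 38.5 kcal/mol; the calculation in the conductor-like model of acetonitrile gives 36.8 kcal/mol, a distance of 1.7 kcal/mol, outside the margin; with nothing added the gap would be 0.3 kcal/mol: on this step the rule does worse than leaving the barrier as it is.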